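Before any energy is trusted, what can the structures alone tell us? Start with the reaction as drawn, `COC(=O)[N:3]=[N+:7]=[N-:4].C/[CH:8]=[CH:6]/C>>COC(=O)[N:3]1[N:7]=[N:4][C@H:6](C)[C@H:8]1C`. N3 is the azide nitrogen that carries the methoxycarbonyl group, N7 stands between N3 and N4, and N4 is the terminal nitrogen with no substituent. On the alkene side, C6 and C8 each bear one methyl group and one hydrogen. Two new bonds have to form, N3-C8 and N4-C6, and a ring of five atoms closes in the drawn product. C8-C6 drops to a single bond, and N3-N7 drops to a single bond.

As drawn, from left to right, this step is a 1,3-dipolar cycloaddition of an azide to an alkene.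

How high is the barrier of this step, and how much of that number depends on the level at which it is taken? Can any figure be quoted with its level left unnamed? What has to be known at the outset is where the geometries come from. The saddle point and the minima on both sides were optimised at B3LYP-D3(BJ)/def2-SVP in the gas phase. At the saddle point the reacting atoms form a ring of five atoms. Every other level here is a single point on those geometries.

Unless something else is named, barriers are counted from the separated molecules and given in electronic energy, in the gas phase, at B3LYP-D3(BJ)/def2-SVP. Is the number tied to the basis set? With the functional kept, in electronic energy in the gas phase, the change from B3LYP-D3(BJ)/def2-SVP to B3LYP-D3(BJ)/def2-TZVP//B3LYP-D3(BJ)/def2-SVP raises the barrier, counted from the separated molecules, by 3.8 kcal/mol. Now take a level that differs in functional and basis set at once: in electronic energy in the gas phase, the change from B3LYP-D3(BJ)/def2-SVP to M06-2X/6-31G(d)//B3LYP-D3(BJ)/def2-SVP raises the barrier, counted from the separated molecules, by 4.5 kcal/mol. A second such level needs the same check, and in electronic energy in the gas phase, the change from B3LYP-D3(BJ)/def2-SVP to ωB97M-V/def2-TZVP//B3LYP-D3(BJ)/def2-SVP raises the barrier, counted from the separated molecules, by 7.3 kcal/mol. One level is still open, and in electronic energy in the gas phase, the change from B3LYP-D3(BJ)/def2-SVP to ωB97X-D/6-311+G(d,p)//B3LYP-D3(BJ)/def2-SVP raises the barrier, counted from the separated molecules, by 5.9 kcal/mol.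

Only now come the barriers themselves, in the same order of levels. The barrier in electronic energy above the separated molecules in the gas phase, always with the saddle point and the minima on both sides as optimised at B3LYP-D3(BJ)/def2-SVP, comes to 13.4 kcal/mol at B3LYP-D3(BJ)/def2-SVP, 17.2 kcal/mol at B3LYP-D3(BJ)/def2-TZVP, 17.9 kcal/mol at M06-2X/6-31G(d), 20.7 kcal/mol at ωB97M-V/def2-TZVP and 19.3 kcal/mol at ωB97X-D/6-311+G(d,p).

Does the other end of the path need the same care? The step runs from `COC(=O)N=[N+]=[N-]` and `C/C=C/C` to `COC(=O)N1N=N[C@H](C)[C@H]1C`, and the opening value is a reaction energy of -31.1 kcal/mol between the separate, relaxed molecules of the two sides, in electronic energy at B3LYP-D3(BJ)/def2-SVP in the gas phase. Next stands a reaction energy of -24.6 kcal/mol between the separate, relaxed molecules of the two sides, in electronic energy at B3LYP-D3(BJ)/def2-TZVP//B3LYP-D3(BJ)/def2-SVP in the gas phase. The third value is a reaction energy of -38.3 kcal/mol between the separate, relaxed molecules of the two sides, in electronic energy at M06-2X/6-31G(d)//B3LYP-D3(BJ)/def2-SVP in the gas phase. The fourth is a reaction energy of -33.4 kcal/mol between the separate, relaxed molecules of the two sides, in electronic energy at ωB97M-V/def2-TZVP//B3LYP-D3(BJ)/def2-SVP in the gas phase. The fifth is a reaction energy of -34.4 kcal/mol between the separate, relaxed molecules of the two sides, in electronic energy at ωB97X-D/6-311+G(d,p)//B3LYP-D3(BJ)/def2-SVP in the gas phase.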